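Look at what is on the board: `CC1(C)CC(=O)[N-:7][N+:3]1=[CH2:8].N#CC[N:2]=[CH2:9]>>CC1(C)CC(=O)[N:7]2[N:3]1[CH2:8][CH2:9][N:2]2CC#N`. In the ring on the left, N3 carries the methylene end C8, and its other neighbours are N7 and a ring carbon with two methyl groups. N7 stands next to the carbonyl carbon of the ring. In the partner, C9 is the methylene end and N2 carries the cyanomethyl group. Two bonds form, C8-C9 and N7-N2. C8-N3 drops to a single bond, and C9-N2 drops to a single bond.

The step drawn here, read from left to right, is a 1,3-dipolar cycloaddition of an azomethine imine to an imine. This way round is one of two ways in which these two partners could add; calculation alone does not settle which way such partners take in an experiment. The saddle point between these structures has the endo shape.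

So what is open? How high is the barrier of this step? And when somebody quotes you that barrier, what exactly has been counted? One saddle point can be quoted as several numbers, all correct. Start by fixing the terms: unless something else is named, an energy here is an electronic energy at ωB97M-V/def2-TZVP on geometries from B3LYP-D3(BJ)/def2-SVP in the gas phase and a barrier is counted from the separated molecules. On those terms, the saddle point carries a 20.9 kcal/mol barrier at ωB97M-V/def2-TZVP//B3LYP-D3(BJ)/def2-SVP in the gas phase, in electronic energy, above the separated molecules.

Now walk through the kinds of energy. Zero-point energy is the vibrational energy that a molecule keeps even at absolute zero. Include it and you have a 22.6 kcal/mol barrier at ωB97M-V/def2-TZVP//B3LYP-D3(BJ)/def2-SVP in the gas phase, in electronic energy with zero-point energy, above the separated molecules. What about enthalpy? Here the saddle point carries a 21.9 kcal/mol barrier at ωB97M-V/def2-TZVP//B3LYP-D3(BJ)/def2-SVP in the gas phase, in enthalpy, above the separated molecules. And free energy? The harmonic treatment gives a 36.0 kcal/mol barrier at ωB97M-V/def2-TZVP//B3LYP-D3(BJ)/def2-SVP in the gas phase, in free energy (harmonic, 1 atm), above the separated molecules. Change the treatment of the low modes and you read a 36.4 kcal/mol barrier at ωB97M-V/def2-TZVP//B3LYP-D3(BJ)/def2-SVP in the gas phase, in free energy (low modes after Grimme, 1 atm), above the separated molecules. What does the standard state do? You then have a 34.1 kcal/mol barrier at ωB97M-V/def2-TZVP//B3LYP-D3(BJ)/def2-SVP in the gas phase, in free energy (harmonic, 1 M), above the separated molecules, and beside it a 34.5 kcal/mol barrier at ωB97M-V/def2-TZVP//B3LYP-D3(BJ)/def2-SVP in the gas phase, in free energy (low modes after Grimme, 1 M), above the separated molecules.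

Now keep the geometries and turn to the level of theory. One set of structures, the saddle point and the minima on both sides as optimised at B3LYP-D3(BJ)/def2-SVP, gives a barrier in electronic energy above the separated molecules in the gas phase of 13.6 kcal/mol at B3LYP-D3(BJ)/def2-SVP, 18.1 kcal/mol at ωB97X-D/6-311+G(d,p), 15.4 kcal/mol at ωB97X-D/def2-SVP, 19.9 kcal/mol at ωB97X-D/def2-TZVP and 20.9 kcal/mol at ωB97M-V/def2-TZVP. How does each of these stand against the geometry's own level? Begin here: from B3LYP-D3(BJ)/def2-SVP to ωB97X-D/def2-SVP//B3LYP-D3(BJ)/def2-SVP the barrier, counted from the separated molecules, rises by 1.8 kcal/mol; both barriers are in electronic energy in the gas phase. Next, from B3LYP-D3(BJ)/def2-SVP to ωB97X-D/6-311+G(d,p)//B3LYP-D3(BJ)/def2-SVP the barrier, counted from the separated molecules, rises by 4.5 kcal/mol; both barriers are in electronic energy in the gas phase. Last, from B3LYP-D3(BJ)/def2-SVP to ωB97X-D/def2-TZVP//B3LYP-D3(BJ)/def2-SVP the barrier, counted from the separated molecules, rises by 6.3 kcal/mol; both barriers are in electronic energy in the gas phase.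

Where does the step lead, then? The step shows a -2.9 kcal/mol reaction energy at B3LYP-D3(BJ)/def2-SVP in the gas phase, in electronic energy, between the minima at the two ends of the path. It also shows a -5.2 kcal/mol reaction energy at ωB97M-V/def2-TZVP//B3LYP-D3(BJ)/def2-SVP in the gas phase, in electronic energy, between the minima at the two ends of the path.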